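Start with the drawing, `CO/[C:9]([CH:8]=[CH2:6])=[CH:3]/[CH:7]=[C:2]=O>>CO[C:9]1=[CH:8][CH2:6][C:2](=O)[CH:7]=[CH:3]1`, and read what sits on each carbon of the chain. At one end is C6, a bare methylene with two hydrogens and nothing else on it, double bonded to C8, which carries one hydrogen. C8 is joined to C9, and C9 is the carbon with the methoxy group. C9 is double bonded to C3. C3 is joined to C7, and C7 is double bonded to C2. C2 is the ketene carbon at the other end, with its oxygen double bonded to it. So six carbons run from C6 to C2, with the methoxy group on an inner carbon and the oxygen on a terminal one.

As drawn, from left to right, this step is a six-electron ring closure of a dienylketene to a cyclohexa-2,4-dienone.

Now compare the two sides. C2-C6 forms, and that new bond closes a six-membered ring. C7-C3 rises to a double bond, and C9-C8 rises to a double bond as well. C2-C7, C3-C9 and C8-C6 each drop to a single bond. No bond breaks and no hydrogen moves: C6 stays a methylene, now in the ring beside C2, and C2 keeps its oxygen as a ring ketone. The methoxy group stays on C9, which now sits in a ring double bond with C8.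

The forecaster reasoned that the ketene end would make this closure easy. It reasoned that C2 would be electrophilic and would accept electron density readily from C6. The forecaster expected the methoxy group on C9 to give that push mild help. The forecaster assumed that the chain would need only a small twist to bring C6 toward C2. It thought the closure would run clearly downhill. The forecaster expected an easily passed barrier, a transition state lying midway along the path, and one single stage with no intermediate plateau.

How high is the climb, where does the top lie, and does the path run in one stretch? Now to the calculation. Energies are given in electronic energy at B3LYP-D3(BJ)/def2-SVP in the gas phase, unless something else is named, and a barrier is counted from the minimum at the reactant end of the path. By bond order is meant the Wiberg bond order in the IAO basis.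

A synthetic chemist wants one simple handle to watch along the way, and here it is the gap between the two chain ends, C6 and C2. At 27% of the stretch of the path in which the bonds change the electronic energy at B3LYP-D3(BJ)/def2-SVP in the gas phase is 7.4 kcal/mol above the minimum at the reactant end of the path, with C2-C6 at 2.32 Å (bond order 0.17).

Where is the top of the climb? The transition state lies at 40% of the stretch of the path in which the bonds change. The height of that top comes out as a barrier of 8.6 kcal/mol in electronic energy above the minimum at the reactant end of the path at B3LYP-D3(BJ)/def2-SVP in the gas phase. Beside it stands a barrier of 12.9 kcal/mol in electronic energy above the minimum at the reactant end of the path at ωB97M-V/def2-TZVP//B3LYP-D3(BJ)/def2-SVP in the gas phase. On the height of the climb, the blind forecast of 13.0 kcal/mol for the barrier in electronic energy above the minimum at the reactant end of the path at B3LYP-D3(BJ)/def2-SVP in the gas phase came out 4.4 kcal/mol too high. The blind forecast that the transition state would be central does not hold: judged by how far the bond changes have come, the transition state is early. And the shape of the path? The forecast that the path would run in one stage holds: along the path the bonds change in one stage.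

One more mark on the new bond lies past the top. C2-C6 reaches half of its change at 55% of the stretch of the path in which the bonds change. On the far side, the gap between the chain ends is again the thing to look at. At 72% of the stretch of the path in which the bonds change the electronic energy at B3LYP-D3(BJ)/def2-SVP in the gas phase is 3.3 kcal/mol below the minimum at the reactant end of the path, with C2-C6 at 1.87 Å (bond order 0.73).

At 72% of that stretch the path is not yet at its end: the energy there lies 23.8 kcal/mol above the minimum at the product end of the path. The whole step carries a -27.1 kcal/mol reaction energy in electronic energy between the minima at the two ends of the path at B3LYP-D3(BJ)/def2-SVP in the gas phase.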